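Start with what is drawn. The diene `[CH2:7]=[CH:8][C:6](=[CH2:1])C` carries a methyl group on C6, the inner carbon next to the methylene end C1; its other methylene end is C7. The alkene partner `[CH2:3]=[C:2](Br)C(=O)OC` has both a bromine and a methyl ester group on C2, while C3 is a plain methylene end. In the product `COC(=O)[C@@:2]1(Br)[CH2:3][CH2:7][CH:8]=[C:6](C)[CH2:1]1` the bonds C7-C3 and C1-C2 are new bonds, and C2 sits in a ring of six atoms with four carbon or bromine neighbours and no hydrogen. C8-C6 rises to a double bond. C7-C8, C6-C1 and C3-C2 each drop to a single bond. The transition state studied is the exo one, with six reacting atoms in a ring.

From the structures alone, the forecaster reasoned that C2 joins the diene end beside the methyl-bearing carbon, and it thought this pairing should cost a little extra. The forecaster expected the barrier to lie slightly above that of a plain acrylate, since a quaternary carbon would be made at C2. For the reaction energy, the forecaster argued that trading two pi bonds for two sigma bonds should release plenty of energy. It reasoned that the quaternary carbon and the lost conjugation between ester and alkene would trim that release somewhat.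

Before any energy, the convention: energies are given in electronic energy at ωB97M-V/def2-TZVP//B3LYP-D3(BJ)/def2-SVP in the gas phase, unless something else is named, and a barrier is counted from the separated molecules. For this saddle point the calculation gives a barrier of 17.8 kcal/mol in electronic energy above the separated molecules at ωB97M-V/def2-TZVP//B3LYP-D3(BJ)/def2-SVP in the gas phase. The blind forecast of 20.5 kcal/mol for the barrier in electronic energy above the separated molecules at ωB97M-V/def2-TZVP//B3LYP-D3(BJ)/def2-SVP in the gas phase lies 2.7 kcal/mol over the calculated value. Across the whole step comes a -51.1 kcal/mol reaction energy in electronic energy between the separate, relaxed molecules of the two sides at ωB97M-V/def2-TZVP//B3LYP-D3(BJ)/def2-SVP in the gas phase. On that side of the ledger, the blind forecast of -39.0 kcal/mol for the reaction energy in electronic energy between the separate, relaxed molecules of the two sides at ωB97M-V/def2-TZVP//B3LYP-D3(BJ)/def2-SVP in the gas phase lies 12.1 kcal/mol over the calculated value.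

One saddle point can carry several barrier numbers, and the starting point of the count is one choice. The two partners can form a complex on the way in, and from there the same saddle point shows a barrier of 21.2 kcal/mol in electronic energy above the complex of the two partners at ωB97M-V/def2-TZVP//B3LYP-D3(BJ)/def2-SVP in the gas phase.

Another choice is the level applied to the fixed geometries: with the saddle point and the minima on both sides kept as optimised at B3LYP-D3(BJ)/def2-SVP, the barrier in electronic energy above the separated molecules in the gas phase comes to 10.7 kcal/mol at B3LYP-D3(BJ)/def2-SVP, 13.8 kcal/mol at M06-2X/6-31G(d), 8.8 kcal/mol at PBE0-D3(BJ)/def2-SVP, 11.7 kcal/mol at PBE0-D3(BJ)/def2-TZVP and 17.8 kcal/mol at ωB97M-V/def2-TZVP. Against the geometry's own level, in electronic energy in the gas phase, the change from B3LYP-D3(BJ)/def2-SVP to M06-2X/6-31G(d)//B3LYP-D3(BJ)/def2-SVP raises the barrier, counted from the separated molecules, by 3.1 kcal/mol. For the other functional in the same basis, in electronic energy in the gas phase, the change from B3LYP-D3(BJ)/def2-SVP to PBE0-D3(BJ)/def2-SVP//B3LYP-D3(BJ)/def2-SVP lowers the barrier, counted from the separated molecules, by 1.9 kcal/mol.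

The medium comes last. For the polar solvent, going from the gas phase to the SMD (solvation model based on density) continuum model of acetonitrile at B3LYP-D3(BJ)/def2-SVP, in electronic energy, moves the barrier, counted from the separated molecules, by 0.3 kcal/mol, which counts as about the same. For the other solvent, going from the gas phase to the SMD (solvation model based on density) continuum model of toluene at B3LYP-D3(BJ)/def2-SVP, in electronic energy, moves the barrier, counted from the separated molecules, by 0.1 kcal/mol, which counts as about the same.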